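The 3,5-difluorophenyl member is `C[C:6]1(C)[CH:7]=[C:2](c2cc(F)cc(F)c2)[CH:1]=[CH:4][S:9]1>>C[C:6](C)=[CH:7]/[C:2](c1cc(F)cc(F)c1)=[CH:1]\[CH:4]=[S:9]`, and the trimethylsilyl member is `C[Si](C)(C)[C:2]1=[CH:7][C:6](C)(C)[S:9][CH:4]=[CH:1]1>>C[Si](C)(C)/[C:2]([CH:7]=[C:6](C)C)=[CH:1]/[CH:4]=[S:9]`. Taken from left to right as drawn, the one reaction is a six-electron ring opening of a 2H-thiopyran, in which the bond from sulfur to the saturated ring carbon breaks, to an open-chain thiocarbonyl compound with a cis middle double bond and so is the other.

What stays the same in both reactions is the skeleton. Each left-hand side is a six-membered ring of one sulfur and five carbons, with two methyl groups on the saturated carbon. In ring order the atoms are S9, C4, C1, C2, C7 and C6, with C6 as the saturated carbon, and the drawing has double bonds at C1-C4 and C7-C2. Each right-hand side is an open chain in the order C6, C7, C2, C1, C4, S9, with the two methyl groups on C6 at one end and S9 at the other end as the thiocarbonyl sulfur.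

Reading across the arrow, the change is the same for both members. S9-C6 is lost. S9-C4 rises to a double bond, C6-C7 rises to a double bond and C2-C1 rises to a double bond. C7-C2 drops to a single bond and C1-C4 drops to a single bond.

The one group that is changed stands on C2, on both sides of the arrow: a 3,5-difluorophenyl ring in the 3,5-difluorophenyl member, and a trimethylsilyl group, bonded through silicon, in the trimethylsilyl member. C2 is itself an atom whose bonds change, through C7-C2 and C2-C1. It is on neither end of the bond that is lost: C2 is two bonds from C6 and three bonds from S9.

Neither the kind of energy nor the medium changes: each number is an electronic reaction energy in the gas phase; the four numbers rest on the structures optimised at B3LYP-D3(BJ)/def2-SVP; two reaction energies within 1.0 kcal/mol of each other are too close to call; otherwise the more negative one is named as the lower; one definition serves both members: right-hand side less left-hand side, taken between the reactant and the product, each at its lowest located minimum. For the reaction energy at B3LYP-D3(BJ)/def2-SVP the calculation returns 13.2 kcal/mol for the 3,5-difluorophenyl member and 14.2 kcal/mol for the trimethylsilyl member; the two differ by 1.0 kcal/mol: too close to call. At B3LYP-D3(BJ)/def2-TZVP the 3,5-difluorophenyl member shows a reaction energy of 12.2 kcal/mol, the trimethylsilyl member one of 13.3 kcal/mol; the two differ by 1.1 kcal/mol, with the 3,5-difluorophenyl member the lower. The difference, the trimethylsilyl member's reaction energy less the 3,5-difluorophenyl member's, is itself a reaction energy: that of a formal exchange, the trimethylsilyl member's reaction run forwards and the 3,5-difluorophenyl member's run backwards. As the level changes, the 3,5-difluorophenyl member's reaction energy shifts by -1.0 kcal/mol, the trimethylsilyl member's by -0.9 kcal/mol; the difference between the two changes by 0.1 kcal/mol, from +1.0 kcal/mol to +1.1 kcal/mol. From 242 reactions of this class 263 pairs were formed and counted: the median sizes are 0.6 kcal/mol for the shift of a reaction energy and 0.4 kcal/mol for the change of a difference; in eight pairs out of ten the change stays at 0.7 kcal/mol or less; ranking is possible at B3LYP-D3(BJ)/def2-SVP for 222 pairs: at B3LYP-D3(BJ)/def2-TZVP the ranking comes out the same in 216, opposite in none, too close to call in 6; this pair was itself counted. In the case of one more pair from this class, no correction is applied: the difference at B3LYP-D3(BJ)/def2-SVP is taken over at B3LYP-D3(BJ)/def2-TZVP, and eight times out of ten that misses by 0.7 kcal/mol or less; the ranking is kept in 216 of 222 ranked pairs; the 0.4 kcal/mol of a difference compares with 0.6 kcal/mol for a reaction energy on its own: larger, though not double; what is measured is the change of level, not the error of either level. The rule, applied to this pair, misses by 0.1 kcal/mol, within the 0.7 kcal/mol allowed; and a ranking is possible at B3LYP-D3(BJ)/def2-TZVP (the 3,5-difluorophenyl member lower) but not at B3LYP-D3(BJ)/def2-SVP.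

How often such an estimate holds was counted on some computed cases of the class; for further cases it may hold less often.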